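Both members are four-membered cyclic ketones, `C[C@H]1CCC1=O` and `O=C1CC[C@@H]1O`, and both split into ketene and an alkene, as in `C[C@@H:7]1[C:8](=O)[CH2:2][CH2:4]1>>C[CH:7]=[CH2:4].O=[C:8]=[CH2:2]`. The ring consists of C7, C8, C2 and C4. C7-C8 breaks and C4-C2 breaks, while C7-C4 rises to a double bond and C2-C8 rises to a double bond. The group that varies sits on C7, an atom that gives up a ring bond and that stands next to the carbonyl carbon C8. In one member this group is methyl, in the other hydroxy, and it ends up on the alkene fragment.

The forecaster reasoned that positive character would develop on the alkene-forming carbon as the ring opens. A group on C7 that can donate into that centre should then stabilise the transition state. The forecaster judged the lone pairs of the hydroxy oxygen to be a stronger donor than a methyl group, and it reasoned that they would also conjugate with the forming double bond along the path. It therefore expected the hydroxy member to have the lower barrier.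

For what comes next, energies are given in electronic energy at ωB97M-V/def2-TZVP//B3LYP-D3(BJ)/def2-SVP in the gas phase, unless something else is named, and a barrier is counted from the minimum at the reactant end of the path. On the ordering of the two members, the blind forecast that the hydroxy member would have the lower barrier holds: the barrier in electronic energy above the minimum at the reactant end of the path at ωB97M-V/def2-TZVP//B3LYP-D3(BJ)/def2-SVP in the gas phase for the hydroxy member, 52.1 kcal/mol, is lower than that for the methyl member, 56.4 kcal/mol. The blind forecast of 4.0 kcal/mol for the gap by which the hydroxy member would lie below the other, both barriers taken in electronic energy above the minimum at the reactant end of the path at ωB97M-V/def2-TZVP//B3LYP-D3(BJ)/def2-SVP in the gas phase, came out 0.3 kcal/mol too small, which counts as a hit. From one member to the other, the barrier in electronic energy above the minimum at the reactant end of the path at ωB97M-V/def2-TZVP//B3LYP-D3(BJ)/def2-SVP in the gas phase of the hydroxy member lies 4.3 kcal/mol below that of the methyl member.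

The transition states can now be examined bond by bond, the reacting atoms forming a ring of four atoms in each; by bond order is meant the Wiberg bond order in the IAO basis, by charge the IAO charge, at B3LYP-D3(BJ)/def2-SVP. The bond at the substituted carbon comes up for inspection at once: C7-C8 at the transition state of the methyl member, 1.77 Å, is longer than that bond at the transition state of the hydroxy member, 1.73 Å. Within each member the two breaking bonds can be set side by side. In the computed structures, at the transition state of the methyl member, C7-C8 is less advanced than C4-C2, and C4-C2 is further along than C7-C8 at the transition state of the hydroxy member. Along the path, the transition state is central in both members. At the far side of the ring, the two members are about the same in the C4-C2 distance and the charge on C4, all at the transition state.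

The charges on the remaining reacting atoms differ between the members. At the carbon bearing the varied group, the charge on C7 at the transition state of the hydroxy member, 0.07 e, is more positive than that at the transition state of the methyl member, -0.13 e. On the ketene fragment, the charge on C8 at the transition state of the methyl member, 0.34 e, is more positive than that at the transition state of the hydroxy member, 0.31 e, and the charge on C2 at the transition state of the methyl member, -0.40 e, is more negative than that at the transition state of the hydroxy member, -0.37 e. As to where the step ends, the reaction energy in electronic energy between the minima at the two ends of the path at ωB97M-V/def2-TZVP//B3LYP-D3(BJ)/def2-SVP in the gas phase for the hydroxy member, 18.0 kcal/mol, is lower than that for the methyl member, 23.9 kcal/mol.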